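Student: How does this cycloaddition get through its transition state, and how high is the climb?

Tutor: Begin with the drawing, `CC(C)(C)[C:4]([CH:2]=[CH2:3])=[CH2:8].O=[N+]([O-])[CH:6]=[CH2:9]>>CC(C)(C)[C:4]1=[CH:2][CH2:3][CH2:9][C@H:6]([N+](=O)[O-])[CH2:8]1`. To fix the names, partner A is `[CH2:3]=[CH:2][C:4](=[CH2:8])C(C)(C)C`, which bears C2, C3, C4 and C8, and partner B is `[CH2:9]=[CH:6][N+](=O)[O-]`, which bears C6 and C9. C4 bears a tert-butyl group and stands between C2 and C8. C3 and C8 are the two methylene ends of the four-carbon chain. In the other molecule C6 bears the nitro group and C9 is a methylene end. Two new bonds are needed: C3-C9 forms and C8-C6 forms. C3-C2, C4-C8 and C9-C6 each drop to a single bond, and C2-C4 rises to a double bond. The product is a six-membered ring.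

What would one expect from that alone? The forecaster reasoned that the nitro group would make its alkene the electron-poor partner. It thought that C9 would carry the largest orbital weight there. It reasoned that the alkyl group on C4 would put the weight of the other partner on C3, which is probably mistaken, since such a group usually puts the larger weight on the adjacent end, C8. The link between C3 and C9 was therefore expected to be the shorter and further advanced one. The forecaster argued that C6 would carry less orbital weight and that the nitro group would stabilise negative charge growing there, so that C8-C6 should stay long. For the barrier, the forecaster assumed a strongly activated alkene meeting a mildly activated chain.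

Now the saddle point, where the reacting atoms form a ring of six atoms in the exo shape. In the optimised structure C3-C9 at the transition state, 2.16 Å, is shorter than C8-C6, 2.45 Å. On the first distance, the blind forecast of 2.05 Å for C3-C9 at the transition state came out 0.11 Å too short, which counts as a hit. The forecast of 2.65 Å for C8-C6 came out 0.20 Å too long.

How far has each bond come? A word on terms: by bond order is meant the Wiberg bond order in the IAO basis, by charge the IAO charge, at B3LYP-D3(BJ)/def2-SVP. The calculation finds that C3-C9 has made 38% of its change in bond order at the transition state, while C8-C6 has made 24% of its change in bond order. Regarding the ranking of the two, the blind forecast that C3-C9 would be further along than C8-C6 at the transition state has the numbers leaning in its favour: they put C3-C9 ahead, though not by enough on every measure for a firm call. As to where the saddle point lies along the path, the transition state is early.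

Which way do the electrons go? At that geometry partner A has given up 0.15 e of charge at the transition state.

Only now the height. For the energies, what follows is electronic energy at PBE0-D3(BJ)/def2-TZVP on geometries from B3LYP-D3(BJ)/def2-SVP in the gas phase wherever nothing else is named, with each barrier counted from the separated molecules. The climb appears as a barrier in electronic energy above the separated molecules at PBE0-D3(BJ)/def2-TZVP//B3LYP-D3(BJ)/def2-SVP in the gas phase that comes to 7.0 kcal/mol. The blind forecast of 14.5 kcal/mol for the barrier in electronic energy above the separated molecules at PBE0-D3(BJ)/def2-TZVP//B3LYP-D3(BJ)/def2-SVP in the gas phase came out 7.5 kcal/mol too high. The step ends with a reaction energy in electronic energy between the separate, relaxed molecules of the two sides at PBE0-D3(BJ)/def2-TZVP//B3LYP-D3(BJ)/def2-SVP in the gas phase that comes to -58.6 kcal/mol.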